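`O=[CH:1][NH:2][CH2:4][CH2:5][C:6]#[CH:8]`

A: Begin with the ring of six reacting atoms at the saddle point: C1, N2, C4, C5, C6 and C8. In `O=[CH:1][NH:2][CH2:4][CH2:5][C:6]#[CH:8]` five of the six contacts are already bonds, and the open one lies between the formyl carbon C1 and the alkyne terminus C8.
B: Then which bonds change?
A: C1-C8 forms. C1-N2 breaks, and C4-C5 breaks. Around them, N2-C4 rises to a double bond, C5-C6 rises to a double bond, and the triple bond C6-C8 drops to a double bond.
B: That cuts the chain into two fragments. Which are they?
A: The imine `[CH2:4]=[NH:2]` takes N2 and C4. The allenyl aldehyde `[CH2:5]=[C:6]=[CH:8][CH:1]=O` takes the formyl group, now bonded to C8, with C6 as the central allene carbon and C5 as its methylene end.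
B: Before any energy, what is the convention?
A: For this conversation, what follows is electronic energy at B3LYP-D3(BJ)/def2-SVP in the gas phase wherever nothing else is named, with each barrier counted from the minimum at the reactant end of the path.
B: How high is the saddle point, then, and where do the two fragments lie?
A: At the geometry's own level the calculation finds a 57.8 kcal/mol barrier in electronic energy above the minimum at the reactant end of the path at B3LYP-D3(BJ)/def2-SVP in the gas phase. For the products it comes with a reaction energy of 30.1 kcal/mol in electronic energy between the minima at the two ends of the path at B3LYP-D3(BJ)/def2-SVP in the gas phase.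
B: The stationary points were optimised only once. What do single points on them give, starting with the same level stripped of its dispersion term?
A: That single point yields a 59.9 kcal/mol barrier in electronic energy above the minimum at the reactant end of the path at B3LYP/def2-SVP//B3LYP-D3(BJ)/def2-SVP in the gas phase. Put as a difference, at B3LYP-D3(BJ)/def2-SVP, in electronic energy, the D3(BJ) dispersion term lowers the barrier, counted from the minimum at the reactant end of the path, by 2.0 kcal/mol.
B: And its reaction energy?
A: There we have a reaction energy of 29.2 kcal/mol in electronic energy between the minima at the two ends of the path at B3LYP/def2-SVP//B3LYP-D3(BJ)/def2-SVP in the gas phase.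
B: Next in line come the two levels with the triple-zeta basis. What does the Minnesota one say?
A: Its answer is a 61.5 kcal/mol barrier in electronic energy above the minimum at the reactant end of the path at M06-2X/def2-TZVP//B3LYP-D3(BJ)/def2-SVP in the gas phase. Against the starting value, set against B3LYP-D3(BJ)/def2-SVP, M06-2X/def2-TZVP//B3LYP-D3(BJ)/def2-SVP raises the barrier, counted from the minimum at the reactant end of the path, by 3.7 kcal/mol, both in electronic energy in the gas phase.
B: The fragments at that level?
A: They come with a reaction energy of 32.5 kcal/mol in electronic energy between the minima at the two ends of the path at M06-2X/def2-TZVP//B3LYP-D3(BJ)/def2-SVP in the gas phase.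
B: That leaves the range-separated one. Reaction energy, then barrier?
A: For the products it returns a reaction energy of 30.7 kcal/mol in electronic energy between the minima at the two ends of the path at ωB97M-V/def2-TZVP//B3LYP-D3(BJ)/def2-SVP in the gas phase. For the saddle point we get a 62.4 kcal/mol barrier in electronic energy above the minimum at the reactant end of the path at ωB97M-V/def2-TZVP//B3LYP-D3(BJ)/def2-SVP in the gas phase.
B: And the shift?
A: Here, set against B3LYP-D3(BJ)/def2-SVP, ωB97M-V/def2-TZVP//B3LYP-D3(BJ)/def2-SVP raises the barrier, counted from the minimum at the reactant end of the path, by 4.6 kcal/mol, both in electronic energy in the gas phase.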